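`[CH:7]#[N+:9][S-:8].C[C:3](C)=[CH:6]c1ccoc1`

What does this step make of its two molecules, bond by bond, and what barrier does it have? Two methyl groups sit on C3 and a furan ring on C6, C7 bears a single hydrogen, and S8 stands at the end of its chain, bonded to N9 alone: `[CH:7]#[N+:9][S-:8].C[C:3](C)=[CH:6]c1ccoc1>>C[C:3]1(C)[CH:7]=[N:9][S:8][C@H:6]1c1ccoc1`. As drawn, from left to right, this step is a 1,3-dipolar cycloaddition of a nitrile sulfide to an alkene.

The nitrile sulfide `[CH:7]#[N+:9][S-:8]` has three heavy atoms in a row: C7, N9 and S8. C7 is joined to N9 by a triple bond; N9 carries a formal positive charge and S8 a formal negative charge, and the molecule as a whole is neutral. The alkene `C[C:3](C)=[CH:6]c1ccoc1` has its double bond between C3 and C6. C3 has no hydrogen. C6 carries one hydrogen and is bonded to a carbon of the furan ring, a carbon that has no bond to the ring oxygen. The furan ring has five atoms. None of its bonds stands among those that change.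

Two bonds form. The new bond C7-C3 joins the hydrogen-bearing end of the nitrile sulfide to the carbon with the two methyl groups. The new bond S8-C6 joins the sulfur to the carbon with the furan ring. C3-C6 drops to a single bond. C7-N9, a triple bond on the left of the arrow, is a double bond on the right. The formal charges on N9 and S8 are gone.

The product holds a new five-membered ring. Its members, in sequence, are C3, C7, N9, S8 and C6. C3 now has four carbon neighbours, two of them its methyl groups. C7 bears its hydrogen and a double bond to N9, and S8 has two single bonds, to N9 and C6. C6 bears its hydrogen and the furan ring, and it is a stereocentre, drawn with one defined configuration.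

Counted from the separated molecules; in this class two molecules meet at the saddle point; all at B3LYP-D3(BJ)/def2-SVP, geometries and harmonic frequencies too, as ideal gases at 298.15 K and 1 atm each. The Gibbs free energy of activation is the electronic barrier plus the changes in zero-point energy and thermal enthalpy, plus the entropy term, which is minus the temperature times the change in entropy. This reaction's barrier: 7.0 kcal/mol in electronic energy, 19.2 kcal/mol in free energy; the correction is +12.2 kcal/mol. By itself the entropy term is +11.8 kcal/mol: two molecules that moved freely are one unit at the saddle point, and that motion is now vibration. 491 reactions of the class are counted: their median correction is +13.3 kcal/mol, and four of five run from +12.2 kcal/mol to +14.8 kcal/mol; here it lies at the lower end of that range. Among these reactions a correction of +13.3 kcal/mol brought the electronic barrier to the one in free energy, within a margin of 1.5 kcal/mol, in at least four cases in five. 7.0 kcal/mol plus 13.3 kcal/mol makes 20.3 kcal/mol; computed: 19.2 kcal/mol; the gap, 1.1 kcal/mol, lies inside the margin.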